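Reading `C[Se@@:3](=[O:8])[C@H:7]1CC[CH2:6]1>>C[Se:3][OH:8].C1C[CH:6]=[CH:7]1` from left to right, H6-O8 has to be made, and H6-C6 and C7-Se3 have to be broken. As drawn, from left to right, this step is a selenoxide syn elimination. The starting material is `C[Se@@](=O)C1CCC1`, a four-membered carbon ring with a selenium group on one ring carbon. Se3 holds a methyl group, the doubly bonded O8 and the ring carbon C7, and no atom carries a formal charge as drawn. Se3 is drawn with a defined configuration. C7 bears one hydrogen and has two ring neighbours, C6 and an unlabelled methylene carbon. C6 is itself a methylene carbon, and H6 is one of its two hydrogens. The remaining ring carbon is also a methylene group, and the ring carries no substituent beyond the selenium group. H6 passes from carbon to oxygen within the one molecule: H6-C6 breaks and H6-O8 forms. The selenium group parts from the ring as C7-Se3 breaks. C6 gives up H6, C7 gives up Se3, and C6-C7 rises to a double bond. Two molecules come out of the step. One is `[CH:6]1=[CH:7]CC1`, which keeps the four-membered ring and has the new double bond, with one hydrogen now on each of C6 and C7. The other is `C[Se:3][OH:8]`, in which Se3 bears the methyl group and a hydroxy group made of O8 and the former H6, and selenium and oxygen are joined by a single bond. Gas phase, electronic energies, barriers from the reactant at its lowest located minimum; the geometries come from B3LYP-D3(BJ)/def2-SVP. At B3LYP-D3(BJ)/def2-SVP this step's barrier is 22.4 kcal/mol, at B3LYP-D3(BJ)/def2-TZVP 25.6 kcal/mol: a move by +3.2 kcal/mol. In its class, 35 steps computed alike, the same change comes to +2.8 kcal/mol in the median and to between +1.9 kcal/mol and +3.3 kcal/mol in eight of ten: this step lies inside that span. For a next step of this class computed alike: add the class's median to the barrier at B3LYP-D3(BJ)/def2-SVP and allow for 0.9 kcal/mol: in eight of ten or more of these steps the sum lay that near the barrier at B3LYP-D3(BJ)/def2-TZVP. On this step itself 22.4 kcal/mol with the median added gives 25.2 kcal/mol, 0.4 kcal/mol from the 25.6 kcal/mol at B3LYP-D3(BJ)/def2-TZVP: within that allowance; taken as it is, the barrier at B3LYP-D3(BJ)/def2-SVP misses that at B3LYP-D3(BJ)/def2-TZVP by 3.2 kcal/mol; this step is itself among the 35 steps counted.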